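`Clc1cccc([C@H:7]2[CH:1]=[CH:6][CH2:2][N:5]=[N:4]2)c1`

How high is the barrier for this loss of nitrogen, given that one saddle point can be quoted as several numbers?

Start with the groups as drawn. The ring has six atoms. C7 carries a chlorophenyl group and one hydrogen, and it sits between N4 and C1. C2 is a methylene end bonded to N5. C1 and C6 share the carbon double bond of the ring, and N4 and N5 share its nitrogen double bond. The step is `Clc1cccc([C@H:7]2[CH:1]=[CH:6][CH2:2][N:5]=[N:4]2)c1>>Clc1cccc(/[CH:7]=[CH:1]/[CH:6]=[CH2:2])c1.[N:5]#[N:4]`. Across the arrow, C7-N4 and C2-N5 break, C7-C1 and C6-C2 each rise to a double bond, C1-C6 drops to a single bond, and N5-N4 leaves as the triple bond of dinitrogen.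

As drawn, from left to right, this step is a retro-Diels-Alder loss of dinitrogen from a 3,6-dihydropyridazine to a diene.

From these structures the forecaster reasoned that the strength of the dinitrogen triple bond should pull the reaction strongly downhill. It expected conjugation of the new diene with the chlorophenyl group to add some stabilisation, and it thought the reactant would offer little to release. The forecaster expected a climb from stretching both carbon-nitrogen bonds at once. It thought the aryl group on C7 should shave a little off that climb.

Now the energies: what follows is electronic energy at ωB97M-V/def2-TZVP on geometries from B3LYP-D3(BJ)/def2-SVP in the gas phase wherever nothing else is named, with each barrier counted from the reactant at its lowest located minimum. The calculation places the saddle point at a 9.4 kcal/mol barrier in electronic energy above the reactant at its lowest located minimum at ωB97M-V/def2-TZVP//B3LYP-D3(BJ)/def2-SVP in the gas phase. The blind forecast of 30.0 kcal/mol for the barrier in electronic energy above the reactant at its lowest located minimum at ωB97M-V/def2-TZVP//B3LYP-D3(BJ)/def2-SVP in the gas phase was 20.6 kcal/mol too high.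

Next, take the kinds of energy one at a time. The ladder starts with a 7.7 kcal/mol barrier in electronic energy with zero-point energy above the reactant at its lowest located minimum at ωB97M-V/def2-TZVP//B3LYP-D3(BJ)/def2-SVP in the gas phase. The next rung is a 7.8 kcal/mol barrier in enthalpy above the reactant at its lowest located minimum at ωB97M-V/def2-TZVP//B3LYP-D3(BJ)/def2-SVP in the gas phase. The rung after that is a 7.4 kcal/mol barrier in free energy (harmonic, 1 atm) above the reactant at its lowest located minimum at ωB97M-V/def2-TZVP//B3LYP-D3(BJ)/def2-SVP in the gas phase. Going from electronic energy to free energy (harmonic, 1 atm) at B3LYP-D3(BJ)/def2-SVP in the gas phase lowers the barrier, counted from the reactant at its lowest located minimum, by 2.0 kcal/mol.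

Then the low modes get their own treatment. This rung carries a 7.4 kcal/mol barrier in free energy (low modes after Grimme, 1 atm) above the reactant at its lowest located minimum at ωB97M-V/def2-TZVP//B3LYP-D3(BJ)/def2-SVP in the gas phase.

One choice remains on this ladder. The standard state of a free energy for a dissolved species is the fixed concentration at which that species is taken to stand. Quoted on that basis, the saddle point comes with a 7.4 kcal/mol barrier in free energy (harmonic, 1 M) above the reactant at its lowest located minimum at ωB97M-V/def2-TZVP//B3LYP-D3(BJ)/def2-SVP in the gas phase. Its partner is a 7.4 kcal/mol barrier in free energy (low modes after Grimme, 1 M) above the reactant at its lowest located minimum at ωB97M-V/def2-TZVP//B3LYP-D3(BJ)/def2-SVP in the gas phase.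

Where does the count start? The path offers a second zero beside the one used so far. Here the calculation shows a 10.1 kcal/mol barrier in electronic energy above the minimum at the reactant end of the path at ωB97M-V/def2-TZVP//B3LYP-D3(BJ)/def2-SVP in the gas phase.

That leaves where the step leads. The blind forecast of -45.0 kcal/mol for the reaction energy in electronic energy between the separate, relaxed molecules of the two sides at ωB97M-V/def2-TZVP//B3LYP-D3(BJ)/def2-SVP in the gas phase was 4.2 kcal/mol too low. The step ends with a -40.8 kcal/mol reaction energy in electronic energy between the separate, relaxed molecules of the two sides at ωB97M-V/def2-TZVP//B3LYP-D3(BJ)/def2-SVP in the gas phase. Its companion figure is a -38.0 kcal/mol reaction energy in electronic energy between the minima at the two ends of the path at ωB97M-V/def2-TZVP//B3LYP-D3(BJ)/def2-SVP in the gas phase. Last stands a -36.6 kcal/mol reaction energy in electronic energy between the minima at the two ends of the path at B3LYP-D3(BJ)/def2-SVP in the gas phase.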